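`CC[N:3]([SiH3:6])[C:1](C)=[O:7]>>CC/[N:3]=[C:1](\C)[O:7][SiH3:6]`

`C[C:1](=[O:7])[N:3](c1cccc(Cl)c1)[SiH3:6]>>C/[C:1]([O:7][SiH3:6])=[N:3]\c1cccc(Cl)c1`

As drawn, from left to right, either reaction is a 1,3-shift of a silyl group from nitrogen to oxygen.

Both reactions start from an amide of acetic acid in which the carbonyl carbon C1 carries a methyl group, a double bond to O7 and a single bond to the nitrogen N3, and in which N3 carries a silyl group whose silicon, Si6, bears three hydrogens. In both, the Si6-O7 bond forms and the Si6-N3 bond breaks. The N3-C1 bond rises to a double bond and the C1-O7 bond drops to a single bond, as the drawn products show. Si6 keeps its three hydrogens, and the methyl group stays on C1. The one group that is changed stands on N3, an atom that loses its bond to Si6: the ethyl member has an ethyl group there, and the 3-chlorophenyl member has a benzene ring joined to N3 through one ring carbon, with a chlorine atom meta to that carbon. The chlorine lies further off from the reacting atoms. The product of each member is a silyl imidate: O7 is bonded to C1 and Si6, and N3 is double-bonded to C1 and still bears its ethyl or 3-chlorophenyl group.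

The barriers are given at B3LYP-D3(BJ)/def2-SVP, in the gas phase, all of them; no lower barrier is named where the two lie within 1.0 kcal/mol; the zero of both barriers is the reactant at its lowest located minimum; both kinds of energy rest on the geometries computed at B3LYP-D3(BJ)/def2-SVP, and the harmonic frequencies are computed there too; the free energies are for 298.15 K, each molecule taken as an ideal gas at 1 atm. In electronic energy, the ethyl member has a barrier of 13.6 kcal/mol and the 3-chlorophenyl member one of 12.1 kcal/mol; between the two lies a gap of 1.5 kcal/mol, the 3-chlorophenyl member being the lower. The ethyl member comes to a barrier of 12.8 kcal/mol in free energy, the 3-chlorophenyl member to one of 13.9 kcal/mol: the two lie 1.1 kcal/mol apart, and the ethyl member has the lower barrier. The barriers move by -0.8 kcal/mol for the ethyl member and by +1.8 kcal/mol for the 3-chlorophenyl member between electronic energy and free energy: the gap (the 3-chlorophenyl member's barrier less the ethyl member's) goes from -1.5 kcal/mol to +1.1 kcal/mol and so moves by 2.6 kcal/mol. With 236 pairs of 163 reactions of this class counted, a gap moves by 0.5 kcal/mol in the median where a barrier moves by 0.6 kcal/mol (sizes alone), and by 1.2 kcal/mol or less in eight pairs of ten; of the 158 pairs with a called gap in electronic energy the order is the same in free energy for 127, the other way round for 2 and too close to call for 29; this pair is one of those counted. Should a further pair of this class come up, take the gap in electronic energy as the estimate of the gap in free energy, usually to within 1.2 kcal/mol; a single barrier moves further, though by less than twice as much: 0.6 kcal/mol in the median against 0.5 kcal/mol; the 1.2 kcal/mol comes from the spread of the gaps' moves and says nothing of the error of the harmonic treatment. For this pair the gap's move is 2.6 kcal/mol: beyond the 1.2 kcal/mol that covers eight cases of ten; the pair's order turns: the 3-chlorophenyl member has the lower barrier in electronic energy, the ethyl member in free energy.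

How often such an estimate holds was counted on some computed cases of the class; for further cases it may hold less often.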